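What is the barrier of this ketene and alkyne step, and what should I allow for on the next one of its kind?

Let us start with what sits on the reacting atoms in the reaction as drawn: `C[C:2](C)=[C:9]=O.C[C:7]#[C:5]c1ccoc1>>C[C:2]1(C)[C:9](=O)[C:7](C)=[C:5]1c1ccoc1`. As drawn, from left to right, this step is a [2+2] cycloaddition of a ketene with an alkyne to a cyclobutenone.

Take the ketene. C2 carries two methyl groups and no hydrogen, and it is doubly bonded to C9. C9 carries no carbon group of its own: its other double bond goes to the oxygen atom. Now the alkyne. Its triple bond joins C7 to C5. C7 carries a methyl group. C5 carries a furan ring, a five-membered ring of four carbons and one oxygen, attached through a ring carbon that has no bond to the ring oxygen. Neither alkyne carbon carries a hydrogen.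

Which atoms meet? Read the labels on the two sides of the arrow. Two bonds form. C2-C5 is a new bond, joining the dimethyl carbon of the ketene to the furan-bearing carbon of the alkyne. C9-C7 is a new bond too, joining the central carbon of the ketene to the methyl-bearing carbon of the alkyne. Two further bonds change their order. C2-C9 drops to a single bond. C7-C5, a triple bond in the alkyne, is a double bond in the product. The carbon-oxygen double bond at C9 and the furan ring are drawn unchanged.

What is new in the product is a four-membered ring of C2, C9, C7 and C5, in which C2 now bears four single bonds and C9 is a ring carbonyl carbon.

Geometries from B3LYP-D3(BJ)/def2-SVP; on them electronic energies in the gas phase, barriers from the separated molecules. From B3LYP-D3(BJ)/def2-SVP to B3LYP-D3(BJ)/def2-TZVP this step's barrier goes from 14.4 kcal/mol to 16.7 kcal/mol: by +2.3 kcal/mol. Among the 70 steps of its class computed alike the median move is +2.9 kcal/mol; between +2.0 kcal/mol and +3.8 kcal/mol lie eight of ten: this step lies inside that span. What to allow for on a next step of this class computed alike: 0.9 kcal/mol around the barrier at B3LYP-D3(BJ)/def2-SVP with the class's median added, as in eight of ten or more of these steps. For this step too the sum came within the allowance: 17.3 kcal/mol, 0.6 kcal/mol from its barrier at B3LYP-D3(BJ)/def2-TZVP; with nothing added the two barriers lie 2.3 kcal/mol apart; this step is itself among the 70 steps counted.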